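What can be read off the drawing before any number is asked for? The reactant `O[c:5]1[cH:3]o[nH:7][c:8]1=[O:9]` is a five-membered ring. N7 carries a hydrogen and sits between the ring oxygen and the carbonyl carbon C8, whose exocyclic oxygen is O9. C5 bears a hydroxyl group and links C8 to C3. C3 carries a hydrogen and is bonded to the same ring oxygen that holds N7. In the product `O[C:5]([CH:3]1O[NH:7]1)=[C:8]=[O:9]` the nitrogen has changed partners. N7-C3 forms, and with the ring oxygen this closes a three-membered ring. N7-C8 breaks, and C8 is left in a chain with C5 on one side and O9 on the other. The reacting atoms N7, C8, C5 and C3 make up a ring of four atoms at the transition state.

What would one expect from these drawings alone? The forecaster reasoned that a delocalised ring and an amide-like link from nitrogen to the carbonyl carbon would both have to be given up. It reasoned that the product would be costly as well, so the step should be demanding and its transition state should be late. On the sequence, the forecaster argued that the old bond of the nitrogen would have to lengthen to free it for the swing to its new carbon, so the cleavage was expected to run ahead of the closure. The forecaster pictured both changes as parts of a single continuous motion, and it expected no hidden intermediate.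

Before any of this can be tested, two conventions have to be known. For the energies, the level is B3LYP-D3(BJ)/def2-SVP in the gas phase and the energies are given in electronic energy, unless something else is named; a barrier is counted from the minimum at the reactant end of the path. For the bonds, the bond orders are of Wiberg's kind, in the IAO basis.

How high is the climb? The calculation gives a barrier of 95.5 kcal/mol in electronic energy above the minimum at the reactant end of the path at B3LYP-D3(BJ)/def2-SVP in the gas phase. On the same geometries a second functional gives a barrier of 92.5 kcal/mol in electronic energy above the minimum at the reactant end of the path at ωB97M-V/def2-TZVP//B3LYP-D3(BJ)/def2-SVP in the gas phase. On the height, the blind forecast of 55.0 kcal/mol for the barrier in electronic energy above the minimum at the reactant end of the path at B3LYP-D3(BJ)/def2-SVP in the gas phase came out 40.5 kcal/mol too low.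

Where on the path does this summit stand? According to the calculation, the transition state comes at 36% of the stretch of the path in which the bonds change. On its position, the blind forecast that the transition state would be late does not hold: judged by how far the bond changes have come, the transition state is central.

Now the nitrogen itself deserves a look beyond the summit, with both of its carbon partners in view. The calculation finds that at 51% of the stretch of the path in which the bonds change the electronic energy at B3LYP-D3(BJ)/def2-SVP in the gas phase is 86.7 kcal/mol above the minimum at the reactant end of the path, with N7-C3 at 1.54 Å (bond order 0.83), N7-C8 at 1.74 Å (0.53).

How do the two bonds pace themselves? The calculation finds that N7-C3 reaches half of its change at 36% of the stretch of the path in which the bonds change, and that N7-C8 reaches half of its change at 46% of that stretch. On the sequence, the blind forecast that N7-C8 would change before N7-C3 along the path has the numbers leaning against it: they put N7-C3 ahead, though not by enough on every measure for a firm call.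

What remains to be checked is the product end, where the three-membered ring and the freed carbonyl carbon should be looked at side by side. There, at 98% of the stretch of the path in which the bonds change the electronic energy at B3LYP-D3(BJ)/def2-SVP in the gas phase is 63.8 kcal/mol above the minimum at the reactant end of the path, with N7-C3 at 1.43 Å (bond order 0.97), N7-C8 at 2.25 Å (0.12).

Does anything interrupt the motion between the two ends? On the shape of the path, the blind forecast that the path would run in one stage holds: the path runs in one stage.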